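What could the forecaster see, and what not? It saw the drawn structures, the bonds that change, and the method to be used. It saw no energy, no distance and no bond order. The reactant is `C=C(CCC)C(C)=O`, with labels `CC(=O)[C:6](=[CH2:5])[CH2:4][CH2:2][CH3:1]`. The products are `[CH2:1]=[CH2:2]` and `[CH2:4]=[C:6]([CH3:5])C(C)=O`. As drawn, C5-H1 forms, while H1-C1 breaks and C4-C2 breaks. The reacting atoms C1, C2, C4, C6, C5 and H1 make up a ring of six atoms at the transition state.

From these structures the forecaster reasoned that three electron pairs would move round a closed loop. It reasoned that hydrogen transfer and carbon-carbon cleavage would happen at one transition state, and that they need not be equally advanced. The forecaster thought the acetyl group on C6 would make C5 a somewhat more willing acceptor of hydrogen, so it expected a barrier below that of a plain hydrocarbon of the same kind. The forecaster argued that trading a sigma bond for a pi bond should cost energy, which should push the transition state toward the product side. It reasoned that the cyclic arrangement would keep things fairly symmetric, so it guessed a central transition state. The migrating hydrogen was expected to sit roughly midway between its two carbons. The breaking carbon-carbon bond was expected to be long but still interacting.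

What has to be known first? Where the hydrogen is. The starting point is H1-C1 measuring 1.10 Å at the reactant end of the path, and the optimised saddle point has H1-C1 measuring 1.55 Å at the transition state. The forecast of 1.42 Å for H1-C1 came out 0.13 Å too short, which counts as a hit. On the acceptor side, C5-H1 at the transition state, 1.26 Å, is shorter than H1-C1, 1.55 Å.

How long is the carbon-carbon bond that lets ethylene go? The reactant minimum shows C4-C2 measuring 1.54 Å at the reactant end of the path, and the saddle point shows C4-C2 measuring 2.02 Å at the transition state. For this second distance, the forecast of 2.15 Å for C4-C2 came out 0.13 Å too long, which counts as a hit.

Lengths alone do not say how much bonding is left, and a definition is needed before going on: the bond orders are of Wiberg's kind, in the IAO basis and the charges are IAO charges, at B3LYP-D3(BJ)/def2-SVP. In the calculation, C5-H1 has covered 64% of the way to its product bond order at the transition state, and H1-C1 has covered 66% of the way to its product bond order. For the carbon skeleton, C4-C2 has covered 49% of the way to its product bond order. Across the set, the three forming and breaking bonds have made 60% of their change in bond order on average, and the structure has a synchronicity of 0.91 at the transition state. Where on the path does that place the saddle point? The blind forecast that the transition state would be central holds: the saddle point is central.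

How high is the climb? A convention comes before any energy: what follows is electronic energy at ωB97M-V/def2-TZVP on geometries from B3LYP-D3(BJ)/def2-SVP in the gas phase wherever nothing else is named, with each barrier counted from the minimum at the reactant end of the path. Between the two ends, the calculation finds a 25.3 kcal/mol reaction energy in electronic energy between the minima at the two ends of the path at ωB97M-V/def2-TZVP//B3LYP-D3(BJ)/def2-SVP in the gas phase. The step itself has a barrier in electronic energy above the minimum at the reactant end of the path at ωB97M-V/def2-TZVP//B3LYP-D3(BJ)/def2-SVP in the gas phase that comes to 59.4 kcal/mol. On that height, the blind forecast of 53.0 kcal/mol for the barrier in electronic energy above the minimum at the reactant end of the path at ωB97M-V/def2-TZVP//B3LYP-D3(BJ)/def2-SVP in the gas phase came out 6.4 kcal/mol too low.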